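Two bonds have to be made in `Cl[C:8]#[N+:5][N-:9]c1ccccc1.C1COC([C:7]#[CH:6])O1>>Cl[c:8]1[n:5][n:9](-c2ccccc2)[c:7](C2OCCO2)[cH:6]1`: C8-C6 and N9-C7, and the drawing shows none breaking outright.

The step drawn here, read from left to right, is a 1,3-dipolar cycloaddition of a nitrile imine to an alkyne.

Which atoms make up the nitrile imine? It is `Cl[C:8]#[N+:5][N-:9]c1ccccc1`, a chain of chlorine, C8, N5 and N9, with a phenyl ring on N9. C8 is triply bonded to N5, and a single bond joins N5 to N9. N5 carries a formal positive charge and N9 a formal negative one.

What does the alkyne bring? In `[CH:6]#[C:7]C1OCCO1`, C7 is triply bonded to C6. C6 is the terminal carbon and bears hydrogen. C7 bears a dioxolane ring, attached through the ring carbon that stands between the two oxygens.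

Which end meets which? C6, the hydrogen-bearing end of the alkyne, bonds to C8, the carbon that bears chlorine. C7, the carbon with the dioxolane ring, bonds to N9, the nitrogen with the phenyl ring.

What is new in the product? `Cl[c:8]1[cH:6][c:7](C2OCCO2)[n:9](-c2ccccc2)[n:5]1` contains a five-membered ring of C8, N5, N9, C7 and C6, closed by the two new bonds. C8-N5 and C6-C7, both drawn triple in the reactants, are bonds of this ring, and the formal charges on N5 and N9 are gone.

Gas phase, electronic energies, barriers from the complex of the two partners; the geometries come from B3LYP-D3(BJ)/def2-SVP.

Between B3LYP/def2-SVP and B3LYP-D3(BJ)/def2-SVP this step's barrier moves by -0.2 kcal/mol: from 5.7 kcal/mol to 5.5 kcal/mol. In its class the 121 steps computed alike have a median move of -1.9 kcal/mol; the middle eight tenths reach from -2.8 kcal/mol to 0.0 kcal/mol: this step lies inside that span. The B3LYP-D3(BJ)/def2-SVP barrier of a next step computed alike is estimated from its B3LYP/def2-SVP barrier by adding the class's median, and 1.9 kcal/mol is the allowance: for eight of ten or more of the counted steps the allowance was enough. If nothing is added, this step's barrier at B3LYP/def2-SVP is 0.2 kcal/mol off the one at B3LYP-D3(BJ)/def2-SVP; after the median is added the sum, 3.8 kcal/mol, stands 1.7 kcal/mol away, within the allowance; for this one step adding the median widens the miss. This step is itself among the 121 steps counted.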